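In `C[C:1]1=[C:2](C(F)(F)F)[CH2:7][CH:8]=[CH:9][CH2:3]1>>C[c:1]1[c:2](C(F)(F)F)[cH:7][cH:8][cH:9][cH:3]1.[H][H]`, H7-H3 forms. H7-C7 breaks, and C3-H3 breaks. As drawn, from left to right, this step is a loss of dihydrogen from a cyclohexa-1,4-diene to an arene. The reactant, `C[C:1]1=[C:2](C(F)(F)F)[CH2:7][CH:8]=[CH:9][CH2:3]1`, is a six-membered carbon ring with the ring atoms C1, C2, C7, C8, C9 and C3 in that order. C1 bears a methyl group and C2 a trifluoromethyl group, and these two carbons share the ring double bond C2-C1; C9-C8 is the other ring double bond. C7 and C3 are the two ring methylene carbons, and they stand opposite one another in the ring. H7 sits on C7 beside a second hydrogen, and H3 sits on C3 beside a second hydrogen. C7 has C2 and C8 as ring neighbours, and C3 has C1 and C9. Two molecules stand on the product side. The arene, `C[c:1]1[cH:3][cH:9][cH:8][cH:7][c:2]1C(F)(F)F`, is a benzene ring with the methyl and trifluoromethyl groups on neighbouring carbons; C7 and C3 each carry one hydrogen there, and C7-C2, C7-C8, C1-C3, C3-C9, C2-C1 and C9-C8 are all drawn as ring bonds of one kind. The second product, `[H][H]`, is dihydrogen, made of H7 and H3. Only the level of the energy changes: the geometries are those of B3LYP-D3(BJ)/def2-SVP; electronic energies in the gas phase are used throughout; reaction energies are differences between the separate, relaxed molecules of the two sides. At B3LYP-D3(BJ)/def2-SVP this step's reaction energy is -1.5 kcal/mol; at B3LYP-D3(BJ)/def2-TZVP it is -3.0 kcal/mol, a shift of -1.5 kcal/mol. For this class (117 counted steps), shifts run from -2.1 kcal/mol to -1.6 kcal/mol in eight cases of ten, with a median of -1.9 kcal/mol; this step is among those counted and lies over that span. As to a further step of the class, the estimate of the reaction energy at B3LYP-D3(BJ)/def2-TZVP is the value at B3LYP-D3(BJ)/def2-SVP less 1.9 kcal/mol, usually to within 0.3 kcal/mol (how far the span above reaches from its median); the margin is on the shift between the two levels alone, not on how accurate either level is. Worked on this step, -1.5 kcal/mol less 1.9 kcal/mol makes -3.4 kcal/mol; the calculation at B3LYP-D3(BJ)/def2-TZVP has -3.0 kcal/mol, a gap of 0.4 kcal/mol, outside the margin.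

How often such an estimate holds was counted on some computed cases of the class; for further cases it may hold less often.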